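Which bonds have to be made and broken in `C[C@H:2]([CH2:6]C#N)[N+:1](C)(C)[O-:5]>>C/[CH:2]=[CH:6]/C#N.C[N:1](C)[OH:5]`? As drawn, from left to right, this step is a Cope elimination. You make H6-O5, and you break H6-C6 and C2-N1. What is the reactant? It is an amine oxide: N1 carries a formal positive charge, O5 a formal negative charge, and N1 also holds two methyl groups and C2. Where does H6 start? It sits on C6, a methylene carbon that bears the cyano group and is bonded to C2. C2 is a stereocentre as drawn, with a methyl group and one hydrogen. C6-C2 rises to a double bond. What comes out? Two neutral molecules: a nitrile with its methyl and cyano groups trans across that double bond, and dimethylhydroxylamine, which holds N1 and O5. Every barrier here is an electronic energy at B3LYP-D3(BJ)/def2-SVP; as its zero a barrier has the reactant at its lowest located minimum; nothing was optimised in a solvent model: the gas-phase geometries are kept, and the energy in such a model is computed on them as they are. From a conductor-like polarizable continuum model of acetonitrile to the SMD (solvation model based on density) continuum model of acetonitrile this step's barrier goes from 13.0 kcal/mol to 11.4 kcal/mol; the shift with the change of model is -1.6 kcal/mol. Looking at all 64 counted steps of this class, a median shift of -1.2 kcal/mol is found, and a span of -1.6 kcal/mol to -0.8 kcal/mol for eight of ten; this step is one of the counted; it lies at the lower edge of that span. Where a further step of this class comes in, take 1.2 kcal/mol off its barrier in the conductor-like model of acetonitrile to estimate the one in the SMD model of acetonitrile, the margin being 0.4 kcal/mol, the farthest that the span runs from its median; that margin is on the change of model alone. Worked through for this step, 13.0 kcal/mol less 1.2 kcal/mol equals 11.8 kcal/mol, while the SMD model of acetonitrile gives 11.4 kcal/mol, a distance of 0.4 kcal/mol, inside the margin; the barrier in the conductor-like model of acetonitrile, left as it is, lies 1.6 kcal/mol from the value computed in the SMD model of acetonitrile.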